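`C[B:2](C)[CH2:7][C:9](C)=[O:5]`

The boron atom B2 carries two methyl groups and the methylene carbon C7. C7 is bonded in turn to C9, the carbonyl carbon, which also bears a methyl group and is double-bonded to O5. The reaction as drawn is `C[B:2](C)[CH2:7][C:9](C)=[O:5]>>C[B:2](C)[O:5][C:9](C)=[CH2:7]`. As drawn, from left to right, this step is a 1,3-shift of boron from carbon to oxygen in an alpha-boryl ketone. Going from left to right, B2-O5 forms and B2-C7 breaks, while C7-C9 rises to a double bond and C9-O5 drops to a single bond. The two methyl groups on boron and the methyl group on C9 appear unchanged on both sides of the arrow.

What the drawing leaves open is the energy of the path. How high is the saddle point between these two minima? Does its height remain one number once the energy is counted in another way? Which way does each further term move it, and where does the step end?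

In what follows, barriers are counted from the reactant at its lowest located minimum; unless something else is named they are given in electronic energy, in the gas phase, at ωB97M-V/def2-TZVP//B3LYP-D3(BJ)/def2-SVP. The starting figure is an 8.4 kcal/mol barrier in electronic energy above the reactant at its lowest located minimum at ωB97M-V/def2-TZVP//B3LYP-D3(BJ)/def2-SVP in the gas phase.

Zero-point energy is the vibrational energy that a molecule keeps even at absolute zero, and a bare electronic energy leaves it out. With that term included, the calculation has an 8.1 kcal/mol barrier in electronic energy with zero-point energy above the reactant at its lowest located minimum at ωB97M-V/def2-TZVP//B3LYP-D3(BJ)/def2-SVP in the gas phase. Going from electronic energy to electronic energy with zero-point energy at B3LYP-D3(BJ)/def2-SVP in the gas phase moves the barrier, counted from the reactant at its lowest located minimum, by 0.3 kcal/mol, which counts as about the same.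

The next kind of energy is enthalpy, and the same saddle point carries a 7.4 kcal/mol barrier in enthalpy above the reactant at its lowest located minimum at ωB97M-V/def2-TZVP//B3LYP-D3(BJ)/def2-SVP in the gas phase. Going from electronic energy to enthalpy at B3LYP-D3(BJ)/def2-SVP in the gas phase moves the barrier, counted from the reactant at its lowest located minimum, by 1.0 kcal/mol, which counts as about the same.

What does free energy make of this saddle point? The computed answer is a 9.8 kcal/mol barrier in free energy (harmonic, 1 atm) above the reactant at its lowest located minimum at ωB97M-V/def2-TZVP//B3LYP-D3(BJ)/def2-SVP in the gas phase. Going from electronic energy to free energy (harmonic, 1 atm) at B3LYP-D3(BJ)/def2-SVP in the gas phase raises the barrier, counted from the reactant at its lowest located minimum, by 1.4 kcal/mol.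

How much hangs on the treatment of the low modes? The alternative treatment yields a 9.1 kcal/mol barrier in free energy (low modes after Grimme, 1 atm) above the reactant at its lowest located minimum at ωB97M-V/def2-TZVP//B3LYP-D3(BJ)/def2-SVP in the gas phase. Going from electronic energy to free energy (low modes after Grimme, 1 atm) at B3LYP-D3(BJ)/def2-SVP in the gas phase moves the barrier, counted from the reactant at its lowest located minimum, by 0.7 kcal/mol, which counts as about the same.

The standard state is the last choice to vary. A change of standard state yields a 9.8 kcal/mol barrier in free energy (harmonic, 1 M) above the reactant at its lowest located minimum at ωB97M-V/def2-TZVP//B3LYP-D3(BJ)/def2-SVP in the gas phase. The same change, applied to the alternative treatment of the low modes, yields a 9.1 kcal/mol barrier in free energy (low modes after Grimme, 1 M) above the reactant at its lowest located minimum at ωB97M-V/def2-TZVP//B3LYP-D3(BJ)/def2-SVP in the gas phase.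

Where, then, does the step lead? The step has a -17.9 kcal/mol reaction energy in electronic energy between the minima at the two ends of the path at ωB97M-V/def2-TZVP//B3LYP-D3(BJ)/def2-SVP in the gas phase. A second level gives a -18.9 kcal/mol reaction energy in electronic energy between the minima at the two ends of the path at B3LYP-D3(BJ)/def2-SVP in the gas phase.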